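I begin with the step as drawn: `c12c(cccc2)c(c(O)cc1)/C=N/c1[c:8]([O:2][CH2:10][CH:4]=[CH2:1])[cH:9][cH:5][cH:7]c1>>[CH2:1]([CH:4]=[CH2:10])[C@@H:9]1[C:8](C(/N=C/c2c3ccccc3ccc2O)=C[CH:7]=[CH:5]1)=[O:2]`.

The forecaster pictured the allyl group moving from O2 to C9 in one concerted shift. As drawn, the step is a Claisen shift of an allyl aryl ether.

I read the drawing myself. The ring in the reactant has six carbons. O2 joins ring carbon C8 to C10. C9 is the ring carbon beside C8, and it bears a hydrogen. The imine nitrogen sits on the ring carbon at the other side of C8. C1 is the terminal carbon of the allyl double bond. So two bonds change outright: C1-C9 forms and C10-O2 breaks. The rest I can read off the product. O2-C8 becomes double. C4-C10 rises to a double bond, and C1-C4 drops to a single bond. In the ring, C5-C7 rises to a double bond, and C8-C9 and C9-C5 drop to single bonds. That is my reading, and I commit to it.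

Now the estimate of the barrier. The forecaster reasoned that the barrier would have to pay for giving up the aromatic ring. The forecaster expected this cost to make the step harder than the aliphatic version. The imine group should give the developing dienone only slight help. The forecaster judged the hydroxynaphthyl unit a spectator. The forecaster thought the chosen method would run somewhat high on this kind of step. The forecaster concluded on one figure from these points.

Next, the geometry. The forecaster pictured a transition state dominated by bond breaking. The forecaster expected the carbon-oxygen bond to stretch clearly beyond a normal single bond. The forecaster reasoned that attack on an aromatic carbon would be reluctant, so that the forming carbon-carbon bond should be the longer of the two.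

I turn to the calculation. The neural network potential OrbMol v2 yielded both geometries and energies. Barriers count from the minimum on the reactant side, as gas-phase electronic energy.

This step carries a barrier of 36.0 kcal/mol. The blind guess of 36.0 kcal/mol for the barrier was right to the printed digit. The path was traced from a single starting conformer.

The two sides differ by a reaction energy of 7.5 kcal/mol from the first minimum to the last.

I want the bonding in the saddle point next. GFN2-xTB yielded the Wiberg bond orders. The two bonds drawn as forming and breaking show a C1-C9 bond order of 0.35 at the transition state and a C10-O2 bond order of 0.32. The allyl chain shows a C4-C10 bond order of 1.49 and a C1-C4 bond order of 1.45. Around C9 I read a C8-C9 bond order of 1.20 and a C9-C5 bond order of 1.26. The carbonyl and the far side of the ring give an O2-C8 bond order of 1.43 and a C5-C7 bond order of 1.57.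

I take the carbon-oxygen bond now, with a C10-O2 length of 1.44 Å at the path's reactant end. Then comes C10-O2 measuring 2.06 Å at the saddle. The guess of 2.08 Å for C10-O2 lay 0.02 Å too long.

The carbon-carbon bond gets the same treatment, with C1-C9 of length 1.56 Å at the end of the path. Beside that stands C1-C9 measuring 2.15 Å in the transition state. The forecast of 2.32 Å for C1-C9 proved 0.17 Å too long. The potential was built to copy ωB97M-V/def2-TZVPD. One shift fitted to DFT on related steps lowered the energy of the saddle point by three tenths of a kcal/mol.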